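Look at what sits on the reacting atoms in `COC(OC)[C:5](=[CH2:3])[CH2:6][O:7][C:2]#[N:1]>>COC(OC)[C:5]([CH2:3][N:1]=[C:2]=[O:7])=[CH2:6]`. C5 carries the dimethyl acetal group and the alkene to the methylene end C3. C6 is a methylene group bound to O7, and O7 carries the cyano group, C2 and N1. Which bonds must change? N1-C3 forms and O7-C6 breaks. C5-C3 drops to a single bond, and C6-C5 rises to a double bond. C2-O7 also rises to a double bond, while N1-C2 drops to a double bond. At the transition state the reacting atoms form a ring of six atoms. As drawn, from left to right, this step is a [3,3]-sigmatropic rearrangement of an allylic cyanate or thiocyanate to an isocyanate or isothiocyanate.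

What barrier would you expect from the structures alone? The forecaster reasoned that the cyanate oxygen would be a good leaving partner for carbon and that the nitrogen lone pair would be a competent nucleophile toward the alkene end. It reasoned that the acetal group on C5 would do little to the transition state. The forecaster expected the barrier to stay below that of an all-carbon rearrangement. For the reaction energy, the forecaster reasoned that a weak carbon-oxygen single bond would give way to the strong carbon-nitrogen single bond and cumulated double bonds of the isocyanate. It expected a step that runs downhill.

Now fix the convention: energies are given in electronic energy at ωB97M-V/def2-TZVP//B3LYP-D3(BJ)/def2-SVP in the gas phase and a barrier is counted from the reactant at its lowest located minimum, unless something else is named. How high is the climb? The calculation gives a barrier of 19.4 kcal/mol above the reactant at its lowest located minimum, in electronic energy at ωB97M-V/def2-TZVP//B3LYP-D3(BJ)/def2-SVP in the gas phase. The blind forecast of 22.0 kcal/mol for the barrier in electronic energy above the reactant at its lowest located minimum at ωB97M-V/def2-TZVP//B3LYP-D3(BJ)/def2-SVP in the gas phase came out 2.6 kcal/mol too high.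

Bring in the vibrations, and the climb comes out as a barrier of 18.2 kcal/mol above the reactant at its lowest located minimum, in electronic energy with zero-point energy at ωB97M-V/def2-TZVP//B3LYP-D3(BJ)/def2-SVP in the gas phase. Enthalpy is your next stop, with a barrier of 17.9 kcal/mol above the reactant at its lowest located minimum, in enthalpy at ωB97M-V/def2-TZVP//B3LYP-D3(BJ)/def2-SVP in the gas phase. Free energy then stands at a barrier of 19.0 kcal/mol above the reactant at its lowest located minimum, in free energy (harmonic, 1 atm) at ωB97M-V/def2-TZVP//B3LYP-D3(BJ)/def2-SVP in the gas phase. The treatment of low modes after Grimme places each vibration's entropy between that of a harmonic oscillator and that of a free rotor, closer to the rotor the softer the vibration, while zero-point energy and enthalpy stay harmonic. With that treatment you reach a barrier of 18.7 kcal/mol above the reactant at its lowest located minimum, in free energy (low modes after Grimme, 1 atm) at ωB97M-V/def2-TZVP//B3LYP-D3(BJ)/def2-SVP in the gas phase. Switch the standard state and you have a barrier of 19.0 kcal/mol above the reactant at its lowest located minimum, in free energy (harmonic, 1 M) at ωB97M-V/def2-TZVP//B3LYP-D3(BJ)/def2-SVP in the gas phase, and with the low modes treated, a barrier of 18.7 kcal/mol above the reactant at its lowest located minimum, in free energy (low modes after Grimme, 1 M) at ωB97M-V/def2-TZVP//B3LYP-D3(BJ)/def2-SVP in the gas phase.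

From where do you count? So far the zero has been the reactant at its lowest located minimum. The minimum at the reactant end of the path is a starting point of its own, and from there the calculation has a barrier of 18.9 kcal/mol above the minimum at the reactant end of the path, in electronic energy at ωB97M-V/def2-TZVP//B3LYP-D3(BJ)/def2-SVP in the gas phase.

Where does the step lead? The path ends on a reaction energy of -26.7 kcal/mol between the minima at the two ends of the path, in electronic energy at ωB97M-V/def2-TZVP//B3LYP-D3(BJ)/def2-SVP in the gas phase. The same path shows a reaction energy of -30.8 kcal/mol between the minima at the two ends of the path, in electronic energy at B3LYP-D3(BJ)/def2-SVP in the gas phase. The step has a reaction energy of -26.3 kcal/mol between the reactant and the product, each at its lowest located minimum, in electronic energy at ωB97M-V/def2-TZVP//B3LYP-D3(BJ)/def2-SVP in the gas phase. The blind forecast of -23.0 kcal/mol for the reaction energy in electronic energy between the reactant and the product, each at its lowest located minimum at ωB97M-V/def2-TZVP//B3LYP-D3(BJ)/def2-SVP in the gas phase came out 3.3 kcal/mol too high.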